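`Br[c:5]1[n:1][n:6][cH:4][n:9][n:2]1.C[C:7]#[CH:11]>>C[C:7]1=[CH:11][C@H:4]2[N:6]=[N:1][C@:5]1(Br)[N:2]=[N:9]2`

`c1ccc(-[c:5]2[n:1][n:6][cH:4][n:9][n:2]2)nc1.C[C:7]#[CH:11]>>C[C:7]1=[CH:11][C@H:4]2[N:6]=[N:1][C@:5]1(c1ccccn1)[N:2]=[N:9]2`

The two reactions drawn here belong to one class: read from left to right, each is a Diels-Alder reaction of an azine with an alkyne.

Same in both the bromo member and the 2-pyridyl member: the alkyne is propyne, its triple bond running between C7, which carries the methyl group, and C11, which carries a hydrogen. The core of the other partner is the same too, a tetrazine: a six-membered ring of two carbons and four nitrogens, with the two carbons opposite each other. Going round the ring, the atoms are C5, N1, N6, C4, N9, N2, and C4 carries a hydrogen in both members. Two bonds form in each reaction, C5-C7 and C4-C11, and no bond breaks as drawn. The methyl-bearing end of the alkyne ends up on C5, its hydrogen-bearing end on C4. C7-C11 is a triple bond in propyne and a double bond in the product. The ring bonds C5-N1, C5-N2, N6-C4 and N9-C4 drop to single bonds, while N1-N6 and N2-N9 rise to double bonds. The one change sits on C5: the bromo member has a bromine atom there, the 2-pyridyl member a pyridine ring joined through the carbon next to its nitrogen. So the varied group stands directly on an atom that gains a bond, and it stays there in the product. Each product is bicyclic: C4 and C5 are the bridgeheads, linked by three two-atom bridges, N1-N6, N2-N9 and C7-C11.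

The kind of energy and the medium stay the same throughout: electronic energy, in the gas phase; both levels use one set of geometries, optimised at B3LYP-D3(BJ)/def2-SVP; two barriers that lie 1.0 kcal/mol or less apart count as too close to call; for either member a barrier is the height above the separated molecules.

At B3LYP-D3(BJ)/def2-SVP one finds a barrier of 13.3 kcal/mol for the bromo member and of 11.4 kcal/mol for the 2-pyridyl member; between the two lies a gap of 1.9 kcal/mol, the 2-pyridyl member being the lower.

The bromo member's barrier stands at 16.0 kcal/mol and the 2-pyridyl member's at 14.3 kcal/mol at B3LYP-D3(BJ)/def2-TZVP: the two lie 1.7 kcal/mol apart, and the 2-pyridyl member has the lower barrier.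

The bromo member's barrier moves by +2.7 kcal/mol from B3LYP-D3(BJ)/def2-SVP to B3LYP-D3(BJ)/def2-TZVP, the 2-pyridyl member's by +2.9 kcal/mol; with its sign, as the 2-pyridyl member's barrier less the bromo member's, the gap reads -1.9 kcal/mol and then -1.7 kcal/mol: a move of 0.2 kcal/mol.

With 100 pairs of 84 reactions of this class counted, a gap moves by 0.3 kcal/mol in the median where a barrier moves by 2.8 kcal/mol (sizes alone), and by 0.8 kcal/mol or less in eight pairs of ten; taken over the 46 pairs whose gap is called at B3LYP-D3(BJ)/def2-SVP: the same order at B3LYP-D3(BJ)/def2-TZVP in 37, the other order in none, too close to call in 9; this pair is among those counted.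

For a further pair of this class, what the gap is at B3LYP-D3(BJ)/def2-SVP serves as the estimate at B3LYP-D3(BJ)/def2-TZVP, and eight of ten stay within 0.8 kcal/mol of that; a barrier by itself moves by 2.8 kcal/mol in the median, at least twice as far as a gap (0.3 kcal/mol); the 0.8 kcal/mol comes from the spread of the gaps' moves and says nothing of the error of either level.

Here the gap moves by 0.2 kcal/mol, which is within the allowance of 0.8 kcal/mol; the order of the two holds, with the 2-pyridyl member the lower at B3LYP-D3(BJ)/def2-SVP as at B3LYP-D3(BJ)/def2-TZVP.

How often such an estimate holds was counted on some computed cases of the class; for further cases it may hold less often.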